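The bonds at stake are read off the reaction `FC(F)(F)c1ccc(/[CH:4]=[CH:5]\[CH2:7][N:6]=[N+:3]=[N-:8])cc1>>FC(F)(F)c1ccc([C@@H:4]([N:8]=[N+:3]=[N-:6])[CH:5]=[CH2:7])cc1`: N8-C4 has to be made and N6-C7 has to be broken. As drawn, from left to right, this step is a [3,3]-sigmatropic shift of an allylic azide (Winstein rearrangement). The reactant is an open-chain azide built on a three-carbon chain. C7 is a methylene carbon that carries the azide through N6. The azide runs N6, N3, N8, with a formal positive charge on the central N3 and a formal negative charge on the terminal N8. C7 is joined to C5, and C5 is joined to C4 by a double bond. C5 and C4 each bear one hydrogen. C4 also bears a benzene ring, which carries a trifluoromethyl group para to C4. Across the double bond, the benzene ring and C7 stand cis as drawn. The two atoms that have to connect, N8 and C4, are the ends of a chain of six atoms: N8, N3, N6, C7, C5, C4. In the product, the new N8-C4 bond makes C4 a stereocentre, drawn with one defined configuration, that bears N8, a hydrogen, the benzene ring and C5. C7-C5 rises to a double bond and C5-C4 drops to a single bond, which makes C7 a terminal methylene carbon. The formal negative charge stands on N6, the new terminal atom of the azide. Barriers from the reactant at its lowest located minimum, in electronic energy, in the gas phase, on geometries optimised at B3LYP-D3(BJ)/def2-SVP. Between B3LYP/def2-SVP and B3LYP-D3(BJ)/def2-SVP this step's barrier moves by -2.8 kcal/mol: from 29.5 kcal/mol to 26.7 kcal/mol. In its class 141 steps are computed alike, median move -2.5 kcal/mol; eight of ten moves range from -3.1 kcal/mol to -1.7 kcal/mol: this step lies inside that span. Take the barrier at B3LYP/def2-SVP of a next step computed alike and add the median of its class; the barrier at B3LYP-D3(BJ)/def2-SVP should lie within 0.8 kcal/mol of that: eight of ten or more of the counted steps lay inside. With nothing added this step's barrier at B3LYP/def2-SVP lies 2.8 kcal/mol from the one at B3LYP-D3(BJ)/def2-SVP; the class's median brings it to 27.0 kcal/mol, which is 0.3 kcal/mol off: within the allowance. This step is one of the 141 steps counted.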